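Which bonds change in `C[B:8](C)[CH2:1]/[CH:6]=[CH:9]\c1ccncc1>>C[B:8](C)[C@@H:9](c1ccncc1)[CH:6]=[CH2:1]`, and where on the path between its two ends does the saddle point lie?

Let us begin with the bonds that have to be made and broken: B8-C9 forms and B8-C1 breaks. These are the two changes at boron, and they concern the two outer atoms of the three-carbon chain C1, C6, C9. The other two changes lie inside that chain: C1-C6 rises to a double bond, and C6-C9 drops to a single bond.

Now take the two structures one at a time. The reactant is `CB(C)C/C=C\c1ccncc1`, and the product is `C=C[C@@H](B(C)C)c1ccncc1`. Both contain the same atoms, joined in a different order. As drawn, from left to right, this step is a 1,3-borotropic shift of an allylboron compound.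

Look at the reactant atom by atom. B8 carries two methyl groups, and its third bond goes to C1, a methylene carbon. C1 is joined to C6, and C6 carries a double bond to C9. C6 and C9 each bear one hydrogen, and C9 also bears a pyridine ring, joined through the ring carbon opposite the nitrogen. The double bond is drawn with C1 and the pyridine ring on the same side.

The ring has six atoms, one of them nitrogen, and none of its bonds changes in this step.

Then look at the product in the same way. B8 keeps its two methyl groups, and its third bond now goes to C9. C9 has four different neighbours: B8, C6, the ring carbon and one hydrogen. It is drawn as a stereocentre. C6 keeps its one hydrogen and is joined to C1 by a double bond, which makes C1 a methylene end.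

Counting the hydrogens gives a quick check of the drawing: C1 has two on both sides, C6 has one and C9 has one, so no hydrogen moves. B8 has three bonds to carbon on both sides, and neither structure bears a formal charge. Boron begins on the methylene carbon C1 and ends on C9, the carbon that bears the pyridine ring.

Energies are electronic, at B3LYP-D3(BJ)/def2-SVP in the gas phase, counted from the minimum at the reactant end of the path; how far a bond has come means the share made of its change in Wiberg bond order between the path's two ends. 15.8 kcal/mol up to the saddle point, +4.2 kcal/mol from end to end of the path. The saddle point in numbers: B8-C9 1.86 Å (bond order 0.55) and B8-C1 1.86 Å (bond order 0.55). On the mean the two forming and breaking bonds have come 51% of their way at the saddle point; the 135 steps of its class computed alike show a median of 54%, eight of ten between 49% and 59%: this step lies inside that span. Halved at the median of their reaction energies, +4.5 kcal/mol, these steps show a median of 52% at the saddle points of the less uphill half and of 54% in the other half: 2 points apart, the less uphill half the less far along, but step by step the tie is weak (a correlation of +0.49 between reaction energy and progress; under +0.50): in this class the two halves do not part clearly; this step is of the less uphill half. Three classes computed alike, in the order of their median reaction energies, each with that median and with the median of how far the bonds have come at its saddle points: a 1,3-dipolar cycloaddition of a nitrone to an alkyne, 229 steps: -43.2 kcal/mol, 31%; a [3,3]-sigmatropic rearrangement of an allylic cyanate or thiocyanate to an isocyanate or isothiocyanate, 165 steps: -29.7 kcal/mol, 38%; this step's class, 135 steps: +4.5 kcal/mol, 54%. A next step of this step's class has 5 points to allow for around the class's median: eight of ten or more of its steps keep within that.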